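Exam question: trace this step from its reactant end to its product end, and state where the transition state lies and how high the barrier stands.

At the reactant end of the path the two molecules stand as drawn on the left of `c1ccc([N+:5](=[CH2:1])[O-:2])cc1.C1C[CH:7]=[CH:9]1>>c1ccc([N:5]2[CH2:1][C@H:9]3CC[C@H:7]3[O:2]2)cc1`. As drawn, from left to right, this step is a 1,3-dipolar cycloaddition of a nitrone to an alkene.

The nitrone carries a phenyl ring on N5. N5 is joined to C1, a methylene carbon, by a double bond and to O2 by a single bond, with a formal plus charge on N5 and a formal minus charge on O2. C1 and O2 are the two ends of the nitrone's three-atom unit, with N5 in the middle. The alkene is a four-membered ring in which C9 and C7 share the double bond and two methylene carbons close the ring.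

Two bonds form: C1-C9 and O2-C7. C1-N5 drops to a single bond, and C9-C7 drops to a single bond. N5-O2 is drawn single on both sides. On the right of the arrow, N5, C1, C9, C7 and O2 make up a new ring of five atoms, which shares C9-C7 with the four-membered ring, and the phenyl ring stays on N5.

Unless the sentence names something else, read every energy as electronic energy at B3LYP-D3(BJ)/def2-SVP in the gas phase and every barrier as measured from the complex of the two partners. Bond orders are Wiberg bond orders in the IAO basis.

How far apart are C1 and C9, and O2 and C7, on the way to the transition state? The point at 25% of the stretch of the path in which the bonds change has an electronic energy at B3LYP-D3(BJ)/def2-SVP in the gas phase of 5.9 kcal/mol above the complex of the two partners, with 2.43 Å for C1-C9 (bond order 0.18), 2.37 Å for O2-C7 (0.15).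

Where does the transition state lie? The transition state comes at 40% of the stretch of the path in which the bonds change.

How high is it? The calculation gives a barrier that comes to 7.4 kcal/mol above the complex of the two partners, in electronic energy at B3LYP-D3(BJ)/def2-SVP in the gas phase. Beside it stands a barrier that comes to 11.1 kcal/mol above the complex of the two partners, in electronic energy at ωB97M-V/def2-TZVP//B3LYP-D3(BJ)/def2-SVP in the gas phase.

How far have the two forming bonds got there? At the transition state the two forming bonds stand, on average, at 31% of their change in bond order; under 40% counts as early and over 60% as late, so it is early; the per cent of the stretch measures something else, the place on the way. The reacting atoms form a ring of five atoms at the transition state, in the exo shape. The path has a single stage.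

On the far side of the transition state, C1, C9, O2 and C7 remain the atoms to watch. The point at 73% of the stretch of the path in which the bonds change has an electronic energy at B3LYP-D3(BJ)/def2-SVP in the gas phase of 8.5 kcal/mol below the complex of the two partners, with 1.78 Å for C1-C9 (bond order 0.82), 1.92 Å for O2-C7 (0.63). The path goes on beyond the point at 73% of that stretch: the energy there is still 29.2 kcal/mol above the minimum at the product end of the path. The step has a -37.7 kcal/mol reaction energy between the minima at the two ends of the path, in electronic energy at B3LYP-D3(BJ)/def2-SVP in the gas phase.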